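Student: If I see only the two drawn structures, how would I guess the barrier and the look of the transition state, and what does the calculation give?

Tutor: Start where the forecaster started. The forecaster thought of the step as an exchange of two groups between neighbouring carbons. Let me put the structures beside that thought. The reactant is `N[C@H:4]1[NH:3]N[C@H:8]1[O:1]O`, a ring of four atoms in which C4 and C8 are joined to each other. C4 bears an amino group and is bonded to the ring nitrogen N3. C8 bears the hydroperoxy group through O1. The product is `N[C@H:4]([O:1]O)[CH:8]1N[NH:3]1`. In it N3 sits on C8 within a ring of three atoms, and O1 sits on C4 next to the amino group. Four bonds are involved. C8-N3 forms and C4-O1 forms. C8-O1 breaks and C4-N3 breaks. The reacting atoms make a ring of four atoms at the transition state.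

Now the reasoning toward the guesses. The forecaster pictured both migrating atoms bridging the two carbons at the saddle point. It reasoned that neither atom would have a strong push to leave its original partner. It expected the amino group on C4 to ease the departure of N3 somewhat. It also expected the smaller ring to add to the cost, so the barrier should be high in its view. On the position of the saddle point, the forecaster judged that the two sides should lie close in energy, so it expected the transition state to be central. On the lengths, it expected the new carbon-oxygen contact to be long. The forecaster reasoned that nitrogen would bridge the more readily, so it expected the new carbon-nitrogen contact to be the tighter of the two.

Then comes the calculation, geometry first. It locates a saddle point with a single imaginary frequency of 644i cm-1. The four distances there come out as 1.78 Å for C8-N3 and 2.39 Å for C4-O1 and 1.97 Å for C8-O1 and 2.29 Å for C4-N3 at the transition state. For scale, the two bonds that break start from a C8-O1 distance of 1.40 Å at the reactant end of the path and a C4-N3 distance of 1.50 Å. The two bonds that form end at a C8-N3 distance of 1.44 Å at the product end of the path and a C4-O1 distance of 1.43 Å.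

Distances tell only part of the story, and a bonding measure helps; by bond order is meant the Wiberg bond order in the IAO basis, by charge the IAO charge, at B3LYP-D3(BJ)/def2-SVP. By that measure the calculation finds that C4-N3 has covered 83% of the way to its product bond order at the transition state, and that C8-O1 has covered 69% of the way to its product bond order. On the forming side, C8-N3 has covered 51% of the way to its product bond order, while C4-O1 has covered 8% of the way to its product bond order. Averaged over the set, the four forming and breaking bonds have made 53% of their change in bond order on average. As for the sequence, along the path C8-N3 changes before C4-O1, and along the path C4-O1 lags behind C4-N3. The oxygen is worth a look while it travels: the calculation gives a charge of -0.22 e on O1 at the reactant end of the path and a charge of -0.46 e on O1 at the transition state. The motion at the saddle point can be asked about as well: C8-O1 makes up 51% of the stretching of the four forming and breaking bonds in the imaginary mode, and C8-N3 makes up 42% of the stretching of the four forming and breaking bonds in the imaginary mode.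

Now the energies need a convention: barriers are counted from the minimum at the reactant end of the path; unless something else is named they are given in electronic energy, in the gas phase, at ωB97M-V/def2-TZVP//B3LYP-D3(BJ)/def2-SVP. The calculation gives a barrier of 70.5 kcal/mol in electronic energy above the minimum at the reactant end of the path at ωB97M-V/def2-TZVP//B3LYP-D3(BJ)/def2-SVP in the gas phase. For the two ends it gives a reaction energy of 0.1 kcal/mol in electronic energy between the minima at the two ends of the path at ωB97M-V/def2-TZVP//B3LYP-D3(BJ)/def2-SVP in the gas phase.

With that you can go through the guesses one at a time. On the height of the climb: the blind forecast of 52.0 kcal/mol for the barrier in electronic energy above the minimum at the reactant end of the path at ωB97M-V/def2-TZVP//B3LYP-D3(BJ)/def2-SVP in the gas phase came out 18.5 kcal/mol too low. On where the saddle point lies: the blind forecast that the transition state would be central holds: this is a central transition state. On the nitrogen contact: the blind forecast of 1.85 Å for C8-N3 at the transition state came out 0.07 Å too long, which counts as a hit. On the oxygen contact: the forecast of 1.95 Å for C4-O1 came out 0.44 Å too short.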